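Exam question: starting from the two partners drawn below, which bonds change, where on the path does the transition state lie, and how high is the barrier?

At the reactant end of the path stand the nitrone `C1C[N+:2]([O-:7])=[CH:1]C1` and the alkene `C[C:8](C=O)=[CH2:3]`, and the step as drawn is `C1C[N+:2]([O-:7])=[CH:1]C1.C[C:8](C=O)=[CH2:3]>>C[C@@:8]1(C=O)[C@H:1]2CCC[N:2]2[O:7][CH2:3]1`. As drawn, from left to right, this step is a 1,3-dipolar cycloaddition of a nitrone to an alkene.

Start with the nitrone. Its ring has five atoms, among them N2 and C1, which are joined by a double bond. N2 carries a positive formal charge and also bears O7, which carries a negative one. C1 holds one hydrogen. Now the alkene. C8 bears a methyl group and a formyl group and is double-bonded to C3, a methylene end.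

Comparing the two sides of the drawing gives the changes. Two bonds form: C1-C8 and O7-C3. C1-N2 drops to a single bond, and C8-C3 drops to a single bond. O7 stays bonded to N2, and both formal charges are gone in the product. The new bonds close a new ring of five atoms, running C1, C8, C3, O7, N2, and this ring shares C1-N2 with the ring of the nitrone. C8 now has four carbon neighbours. The transition state on this path is exo, with the formyl group as reference group, and s-trans.

The path comes next, with its energies and bond orders. The setting, unless another is named: electronic energy, B3LYP-D3(BJ)/def2-SVP, the gas phase, with a barrier measured from the complex of the two partners. The bond orders are of Wiberg's kind, in the IAO basis and the charges are IAO charges.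

The atom pairs to watch are C1 with C8 and O7 with C3. At 24% of the stretch of the path in which the bonds change, the electronic energy at B3LYP-D3(BJ)/def2-SVP in the gas phase is 8.3 kcal/mol above the complex of the two partners, with C1-C8 at 2.60 Å (bond order 0.10), O7-C3 at 2.17 Å (0.21).

Where does the transition state lie? The transition state is reached at 52% of the stretch of the path in which the bonds change. Is it early, central or late by its bond orders? Early or late is judged here by the bond orders: on average the two forming bonds have come 45% of their way at the transition state (early under 40%, late over 60%), which makes it central; the place on the way, in per cent of the stretch, is a second measure. How high does the energy stand there? The computed climb comes to a 15.1 kcal/mol barrier at B3LYP-D3(BJ)/def2-SVP in the gas phase, in electronic energy, above the complex of the two partners. Beside it stands a 16.0 kcal/mol barrier at ωB97M-V/def2-TZVP//B3LYP-D3(BJ)/def2-SVP in the gas phase, in electronic energy, above the complex of the two partners.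

Along the path the bonds change in one stage.

On the product side of the barrier, read C1-C8 and O7-C3 again. At 97% of the stretch of the path in which the bonds change, the electronic energy at B3LYP-D3(BJ)/def2-SVP in the gas phase is 4.8 kcal/mol below the complex of the two partners, with C1-C8 at 1.66 Å (bond order 0.87), O7-C3 at 1.46 Å (0.93). From the point at 97% of that stretch the energy has 6.6 kcal/mol yet to fall to the minimum at the product end of the path. The calculation gives a -11.4 kcal/mol reaction energy at B3LYP-D3(BJ)/def2-SVP in the gas phase, in electronic energy, between the minima at the two ends of the path.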